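`C[C:4]#[N+:5][S-:9].C[C:7](C)=[CH:2]C=O>>C[C:4]1=[N:5][S:9][C@H:2](C=O)[C:7]1(C)C`

`[CH:4]#[N+:5][S-:9].C[C:7](C)=[CH:2]C=O>>C[C:7]1(C)[CH:4]=[N:5][S:9][C@@H:2]1C=O`

Read from left to right, both reactions drawn here are of one class: each is a 1,3-dipolar cycloaddition of a nitrile sulfide to an alkene.

Both reactions share one alkene partner, an unsaturated aldehyde in which C7 carries two methyl groups and is double-bonded to C2, and C2 carries a hydrogen atom and the aldehyde group. Both also share the reacting chain of the nitrile sulfide: C4 is triple-bonded to N5, and N5 is bonded to S9, with a positive formal charge on N5 and a negative one on S9. In each reaction two bonds form, C4-C7 and S9-C2. C4-N5 is triple in the reactant and double in the product, and C7-C2 drops to a single bond. The one group that is changed sits directly on C4, an atom that gains a bond: the methyl member has a methyl group there, and the hydrogen member has a hydrogen atom. Each product is a neutral molecule with a five-membered ring of three carbon atoms, one nitrogen and one sulfur. In that ring C2 keeps the aldehyde group and C7 keeps its two methyl groups.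

A barrier means, for both members, the height above the separated molecules; the kind of energy and the level stay the same throughout: electronic energy, at B3LYP-D3(BJ)/def2-SVP; gaps of 1.0 kcal/mol or less are left uncalled; each structure is the one optimised in the gas phase, with the solvent model added by a single-point calculation. In the gas phase the calculation gives 5.8 kcal/mol for the methyl member and 4.2 kcal/mol for the hydrogen member; the hydrogen member's is the lower by 1.6 kcal/mol. In a conductor-like polarizable continuum model of acetonitrile the barrier is 9.5 kcal/mol for the methyl member and 6.4 kcal/mol for the hydrogen member; between the two lies a gap of 3.1 kcal/mol, the hydrogen member being the lower. The methyl member's barrier moves by +3.7 kcal/mol from the gas phase to the conductor-like model of acetonitrile, the hydrogen member's by +2.2 kcal/mol; taken as the hydrogen member's barrier less the methyl member's, the gap is -1.6 kcal/mol in the gas phase and -3.1 kcal/mol in the conductor-like model of acetonitrile, a move of 1.5 kcal/mol. Over 529 counted pairs, made of 374 reactions of this class, a gap moves by 0.6 kcal/mol in the median where a barrier moves by 2.8 kcal/mol (sizes alone), and by 1.2 kcal/mol or less in eight pairs of ten; taken over the 285 pairs whose gap is called in the gas phase: the same order in the conductor-like model of acetonitrile in 236, the other order in 1, too close to call in 48; this pair is one of those counted. When a further pair of the class is taken up, the gap in the gas phase carries over to the conductor-like model of acetonitrile as it is, within 1.2 kcal/mol in eight cases of ten; the barriers themselves move at least twice as far: 2.8 kcal/mol in the median against 0.6 kcal/mol; these numbers are on the change of medium alone, not on how true the continuum model is. Worked on this pair: a move of 1.5 kcal/mol, beyond the allowance of 1.2 kcal/mol; the hydrogen member has the lower barrier in the gas phase and in the conductor-like model of acetonitrile alike: the order holds.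

How often such an estimate holds was counted on some computed cases of the class; for further cases it may hold less often.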